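The first reaction is `N#C[C:11](=O)[CH2:3][CH3:2]>>[CH2:2]=[CH2:3].N#C[CH:11]=O`, and the second reaction is `C#[C:8]/[N:1]=[C:5](/N)[NH:6]C>>C#[C:8][NH:6]C.N[C:5]#[N:1]`. How far apart do the free-energy barriers of these two lie, the keto nitrile that sheds ethylene and the ethynyl guanidine that sheds cyanamide, and which of them is the higher?

Begin with the keto nitrile of the first reaction. Its carbonyl carbon, C11, is bonded to the carbonyl oxygen, to a cyano group and to an ethyl group. The ethyl group is a chain of two carbons. C3 is the methylene carbon attached to C11, and C2 is the methyl carbon at the outer end. C2 bears three hydrogens, and the one that moves is called H2 here. The other two on C2 and the two on C3 stay on their carbons. That gives the molecule five hydrogens, all on the ethyl group.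

Four atoms of this molecule change their bonds: C11, C3, C2 and H2. C2-H2 breaks. C3-C11 breaks as well. The molecule parts in two there, between the carbonyl carbon and the chain. C11-H2 forms: the hydrogen from the methyl carbon ends on the carbonyl carbon. C3-C2 rises to a double bond. Two bonds break here, one forms and one changes its order. At the transition state the reacting atoms form a ring of four atoms, closed by C11, C3, C2 and H2.

Two molecules stand at the end. C2 and C3 leave as ethylene, with two hydrogens on each carbon and a carbon-carbon double bond that the reactant lacks. C11 stays with its oxygen and its cyano group and now bears H2, an aldehyde carbon where a ketone carbon stood. The cyano group and the carbon-oxygen double bond are drawn alike on both sides of the arrow.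

Now the ethynyl guanidine of the second reaction. Its carbon C5 bears three nitrogens: N1 through a double bond, N6 through a single bond, and an unlabelled amino group through a single bond. N6 carries one hydrogen and a methyl group. N1 carries the ethynyl group, attached through the alkyne carbon C8. C8 is triple-bonded to a terminal carbon that bears one hydrogen. The molecule has seven hydrogens in all: one on that terminal carbon, two on the amino group, one on N6 and three on the methyl group.

The reacting atoms here are N6, C8, N1 and C5. N1-C8 breaks, and the ethynyl group parts from the imine nitrogen. N6-C5 breaks, and the methylamino nitrogen parts from C5. N6-C8 forms: the ethynyl group ends on N6. C5-N1 rises to a triple bond. Again two bonds break, one forms and one changes its order, and at the transition state the reacting atoms form a ring of four atoms, closed by N6, C8, N1 and C5.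

The products are again two molecules. N6 now bears its hydrogen, its methyl group and the ethynyl group, a secondary amine with an alkyne on it. C5 and N1 leave as cyanamide, a carbon-nitrogen triple bond with the amino group still on C5. C5 began with three nitrogens and ends with two. Every hydrogen of the reactant stays on the atom that bore it.

Read side by side, the two drawings share a plan. In each, one atom moves from one ring atom to another, and it ends on the atom that loses the other broken bond. The two atoms left behind stay joined and gain bond order, and they leave as a molecule with a multiple bond.

They part in what moves and in what stands around it. In the first reaction the moving atom is a hydrogen; in the second it is a carbon, the alkyne carbon with its whole ethynyl group. The ring of the first contains three carbons and a hydrogen; the ring of the second contains two carbons and two nitrogens. The first reaction ends with a new carbon-carbon double bond, the second with a carbon-nitrogen triple bond. The first starts from a carbonyl group and a cyano group, the second from a guanidine unit and an alkyne.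

With the two drawings side by side, in the first reaction a hydrogen is among the atoms whose bonds form or break, in the second reaction none is; both start from one molecule and end as more than one; the two are paired because their electronic barriers lie within 5.0 kcal/mol, their heavy atoms within three, they share no molecule and are not of one class.

The level is ωB97M-V/def2-TZVP on geometries from B3LYP-D3(BJ)/def2-SVP in the gas phase throughout; each barrier is counted from the minimum at the reactant end of the path. Zero-point and thermal terms come from a frequency calculation at B3LYP-D3(BJ)/def2-SVP, at 298.15 K.

For the first reaction, in kcal/mol: 87.3 in electronic energy, 83.9 with zero-point energy, 83.5 as an enthalpy, 84.7 as a free energy (harmonic, 1 atm), 84.4 as a free energy (low modes after Grimme, 1 M).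

The second reaction's barrier in kcal/mol: electronic energy 87.3; with zero-point energy 85.4; enthalpy 85.2; free energy (harmonic, 1 atm) 86.0; free energy (low modes after Grimme, 1 M) 85.8.

From 1 atm to 1 M neither free-energy barrier moves: in each reaction one species becomes one saddle point. The low modes' treatment after Grimme moves the first reaction's barrier by about -0.3 and the second's by about -0.1 kcal/mol in the last step, apart from the standard state.

The two barriers, within 1.0 kcal/mol of each other in electronic energy, lie 1.4 kcal/mol apart in free energy (low modes after Grimme, 1 M), the second reaction's the higher. Zero-point energy gives -1.5, the step to enthalpy -0.2, the step to free energy +0.4 and the last step -0.1 kcal/mol to the first reaction's barrier less the second's: in sum -1.4 kcal/mol, from 0.0 kcal/mol in electronic energy to -1.4 kcal/mol in free energy (low modes after Grimme, 1 M); a plus raises the first reaction's barrier against the second's. The largest of the four parts is that of zero-point energy; that step leads in 81 of every 100 pairs of this kind (a hydrogen at the changing bonds in one reaction alone; both from one molecule to more than one) drawn as this one is, computed alike, in which one step leads at all. With zero-point energy the first reaction's barrier changes by -3.4 and the second reaction's by -1.9 kcal/mol: the lower step, by 1.5 kcal/mol, is the first reaction's.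

C2-H2 sits at the methyl end of the ethyl group in the keto nitrile, with C3 between C2 and the carbonyl carbon C11. Above 2,500 cm-1 the first reaction has five modes in the reactant and four at the saddle point, the second seven and seven; in both the first count equals the number of bonds to hydrogen atoms; in the first reaction one bond to hydrogen breaks, C2-H2, and one such mode is missing at the saddle point; in the second reaction none breaks and none is missing.

Taking the stretches of the bonds to hydrogen apart from everything else, the modes above 2,500 cm-1 move the first reaction's barrier by -3.8 and the second's by -0.3 kcal/mol: the first reaction's part is the lower by 3.5 kcal/mol; all other modes together move the first's by +0.4 and the second's by -1.6 kcal/mol.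

For the keto nitrile and the ethynyl guanidine, as in 82 of 100 pairs of this kind, the reaction with a hydrogen among the atoms whose bonds form or break has the lower zero-point step; this share is counted over all pairs of the kind, and asks only which zero-point step is the lower. In the first reaction one stretch of a bond to hydrogen, a mode above 2,500 cm-1, is there in the reactant and not at the saddle point: that of the bond that breaks; its zero-point energy comes off the barrier; of the 3.5 kcal/mol that the modes above 2,500 cm-1 put between the two zero-point steps, all other modes together take back 2.0 kcal/mol.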